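Look at the reacting atoms in `c1coc([C:6]#[N+:5][N-:2][CH:1]=[CH2:9])n1>>c1coc([C:6]2=[N:5][N:2]=[CH:1][CH2:9]2)n1` and ask what sits on them. The step drawn here, read from left to right, is a 1,5-electrocyclisation of an N-vinyl nitrile imine. What is the molecule on the left? It is an open chain on an oxazole ring: the ring carbon between oxygen and nitrogen carries C6, and the chain runs from C6 through N5 and N2 to a vinyl group, C1 and C9. What do you see at the two ends of that chain? At one end, C6 has the oxazole ring as its substituent and a triple bond to N5. At the other end, C9 is a methylene end, and C1 carries one hydrogen. Between them, N5 bears a formal plus charge and N2 a formal minus charge. And the molecule on the right? It is one neutral molecule with a five-membered ring, built from C6, N5, N2, C1 and C9, with the oxazole ring as its substituent. Which bond is new? C6-C9 forms, and it joins the two ends of the chain. Which bonds are gone? No pair of bonded atoms comes apart in the drawing. What you lose is the triple bond: C6-N5 drops to a double bond. N2-C1 rises to a double bond, and C1-C9 drops to a single bond. The formal charges on N5 and N2 are gone from the right-hand structure. A single level serves throughout, B3LYP-D3(BJ)/def2-SVP in the gas phase, for geometries and harmonic frequencies too; the class is one in which one molecule becomes another; each reaction energy is the difference between the reactant and the product, each at its lowest located minimum: what the product side has, less what the reactant side has. This step's reaction energy: -41.2 kcal/mol in electronic energy, -39.8 kcal/mol with zero-point energy; the correction is +1.4 kcal/mol. Zero-point energy is what vibrations hold even at absolute zero; as many molecules leave as entered, and what changes is how stiff the vibrations are. For the 14,077 computed steps of whatever class in which one molecule becomes another, the largest with 26 non-hydrogen atoms, the median correction is 0.0 kcal/mol, four in five from -0.9 kcal/mol to +1.8 kcal/mol; where no class is known, nothing is added to the electronic reaction energy; keep a margin of 1.8 kcal/mol. Counting this class alone, 133 steps give a median correction of +1.5 kcal/mol, four in five between +1.2 kcal/mol and +1.7 kcal/mol; the step told here stands inside that range. On a further step of the class the estimate of the reaction energy with zero-point energy is its electronic reaction energy plus 1.5 kcal/mol, give or take 0.3 kcal/mol, that range's farthest reach from its median; what the margin covers is the correction's spread, not the error of a reaction energy. Here the rule by the count of molecules leaves -41.2 kcal/mol as it stands, and the calculation gives -39.8 kcal/mol: a gap of 1.4 kcal/mol, inside that rule's margin of 1.8 kcal/mol. With the class's median instead, -41.2 kcal/mol plus 1.5 kcal/mol makes -39.7 kcal/mol, 0.1 kcal/mol away from the computed -39.8 kcal/mol, inside the class's margin of 0.3 kcal/mol; here the class's rule comes nearer. On the same geometries the more reliable ωB97M-V/def2-TZVP gives this step an electronic reaction energy of -53.6 kcal/mol.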